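Student: When this sulfine meets the alkyne, how do the new bonds form, and where along the path does the barrier stand?

Tutor: Let us take it slowly and begin at the reactant end of the path, with the two molecules exactly as they are drawn. The reaction is `C[C:8](C)=[S+:9][O-:2].C[C:7]#[C:6]c1cc(F)cc(F)c1>>C[C:8]1(C)[S:9][O:2][C:7](C)=[C:6]1c1cc(F)cc(F)c1`. The step drawn here, read from left to right, is a 1,3-dipolar cycloaddition of a sulfine (a thiocarbonyl oxide) to an alkyne.

Read the left side atom by atom. In the sulfine, C8 carries two methyl groups and a double bond to S9. S9 carries a formal positive charge and is bonded to O2, which carries a formal negative charge. The atoms C8, S9 and O2 thus form a chain, with a carbon at one end and an oxygen at the other. In the alkyne, C6 and C7 are joined by a triple bond. C7 carries a methyl group, and C6 carries a phenyl ring with two fluorine atoms on it.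

Now the right side. The product holds a five-membered ring, and walking round it you meet C8, S9, O2, C7 and C6. Each end of the chain has gained a carbon of the alkyne: C8 is bonded to C6, and O2 is bonded to C7. Two bonds form, then, C8-C6 and O2-C7. C8-S9 drops to a single bond, and C6-C7, a triple bond on the left, is a double bond on the right. The formal charges on S9 and O2 are gone from the drawing. The methyl groups and the fluorinated ring stay on the carbons that carried them.

This leaves three things open. Where on the path does the transition state lie? How high is it? And do the two new bonds change together or one after the other? To follow them we need two conventions. Barriers are counted from the complex of the two partners; unless something else is named they are given in electronic energy, in the gas phase, at B3LYP-D3(BJ)/def2-SVP. The bond orders are of Wiberg's kind, in the IAO basis.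

Keep your eye on two pairs of atoms, C8 with C6 and O2 with C7, and read for each pair its distance and its bond order. 1% into the stretch of the path in which the bonds change, the electronic energy at B3LYP-D3(BJ)/def2-SVP in the gas phase stands at 12.8 kcal/mol above the complex of the two partners; C8-C6 is 2.79 Å long (bond order 0.04), O2-C7 is 2.43 Å long (0.07).

Next comes the top of the climb, the saddle point of this path. The transition state comes at 38% of the stretch of the path in which the bonds change. Its height is the barrier, and here the calculation gives a barrier in electronic energy above the complex of the two partners at B3LYP-D3(BJ)/def2-SVP in the gas phase that comes to 23.2 kcal/mol. Beside it stands a barrier in electronic energy above the complex of the two partners at ωB97M-V/def2-TZVP//B3LYP-D3(BJ)/def2-SVP in the gas phase that comes to 30.4 kcal/mol. We can also place the saddle point by the state of the bonds. Judged by how far the bond changes have come, the transition state is early.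

Now to the two new bonds. Take the shape of the path, then each new bond on its own. Along the path the bonds change in one stage. O2-C7 is half changed at 47% of the stretch of the path in which the bonds change, and C8-C6 is half changed at 54% of that stretch.

Take one more look at the same two pairs of atoms, this time past the saddle point. 50% into the stretch of the path in which the bonds change, the electronic energy at B3LYP-D3(BJ)/def2-SVP in the gas phase stands at 20.2 kcal/mol above the complex of the two partners; C8-C6 is 2.26 Å long (bond order 0.43), O2-C7 is 1.81 Å long (0.58). At 50% of that stretch the path is not yet at its end: the energy there lies 65.1 kcal/mol above the minimum at the product end of the path. The calculation finds a -44.9 kcal/mol reaction energy in electronic energy between the minima at the two ends of the path at B3LYP-D3(BJ)/def2-SVP in the gas phase. Oxidised sulfur needs a larger basis than def2-SVP. On the same geometries the more reliable ωB97M-V/def2-TZVP gives this step a reaction energy of -38.9 kcal/mol.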